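Question: how high is the barrier of this step, and which numbers can that word stand for?

Read off `[CH:3]#[N+:4][NH-:8].C/[CH:1]=[CH:7]\[N+](=O)[O-]>>C[C@@H:1]1[NH:8][N:4]=[CH:3][C@@H:7]1[N+](=O)[O-]`: C1 carries a methyl group, C7 carries a nitro group, and the two groups stand cis on the double bond C1-C7. At one end of `[CH:3]#[N+:4][NH-:8]`, C3 carries one hydrogen and a triple bond to N4. At the other end, N8 carries one hydrogen and the negative charge, and N4 carries the positive charge. C3-C7 and N8-C1 form, C7-C1 drops to a single bond, C3-N4 drops to a double bond, and a ring of five atoms closes. The step drawn here, read from left to right, is a 1,3-dipolar cycloaddition of a nitrile imine to an alkene.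

The forecaster expected a low barrier. It reasoned that the nitrile imine would be a reactive dipole and that the nitro group would lower the accepting orbital of the alkene. Joining C3 to C7 should be a pairing that the orbitals disfavour, and the cis methyl and nitro groups should add some cost as the ring closes. The forecaster also expected a strongly negative reaction energy. It reasoned that two pi bonds would give way to two sigma bonds and that the bending dipole should gain a great deal. Lost conjugation at the nitro group and the cis arrangement should each cost a little.

Unless something else is named, barriers are counted from the separated molecules and given in electronic energy, in the gas phase, at ωB97M-V/def2-TZVP//B3LYP-D3(BJ)/def2-SVP. The calculation gives a barrier of 5.2 kcal/mol in electronic energy above the separated molecules at ωB97M-V/def2-TZVP//B3LYP-D3(BJ)/def2-SVP in the gas phase. The blind forecast of 9.5 kcal/mol for the barrier in electronic energy above the separated molecules at ωB97M-V/def2-TZVP//B3LYP-D3(BJ)/def2-SVP in the gas phase was 4.3 kcal/mol too high.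

A second starting point is the complex of the two partners. Counted from there, the same saddle point carries a barrier of 10.7 kcal/mol in electronic energy above the complex of the two partners at ωB97M-V/def2-TZVP//B3LYP-D3(BJ)/def2-SVP in the gas phase. The distance between the two zeros can also be read at the level of the geometries.

Counted from the complex of the two partners the barrier in electronic energy at B3LYP-D3(BJ)/def2-SVP in the gas phase is 8.5 kcal/mol higher than counted from the separated molecules. The depth of the complex is no sharp number here: in a double-zeta basis close partners borrow each other's basis functions, and that lowers both the complex and the transition state by a few kcal/mol against the separated molecules.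

Next comes the level of theory, with the structures held fixed. One set of structures, the saddle point and the minima on both sides as optimised at B3LYP-D3(BJ)/def2-SVP, gives a barrier in electronic energy above the separated molecules in the gas phase of 2.1 kcal/mol at B3LYP-D3(BJ)/def2-SVP, 3.6 kcal/mol at M06-2X/6-311+G(d,p), 7.3 kcal/mol at ωB97X-D/def2-TZVP and 5.2 kcal/mol at ωB97M-V/def2-TZVP. Against the first of these values, from B3LYP-D3(BJ)/def2-SVP to M06-2X/6-311+G(d,p)//B3LYP-D3(BJ)/def2-SVP the barrier, counted from the separated molecules, rises by 1.5 kcal/mol; both barriers are in electronic energy in the gas phase. From B3LYP-D3(BJ)/def2-SVP to ωB97X-D/def2-TZVP//B3LYP-D3(BJ)/def2-SVP the barrier, counted from the separated molecules, rises by 5.2 kcal/mol; both barriers are in electronic energy in the gas phase.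

Last comes the medium. The barrier, counted from the separated molecules, rises by 1.8 kcal/mol on the way from the gas phase into a conductor-like polarizable continuum model of acetonitrile, at B3LYP-D3(BJ)/def2-SVP, in electronic energy. The barrier, counted from the separated molecules, moves by 0.3 kcal/mol on the way from the gas phase into the SMD (solvation model based on density) continuum model of toluene, at B3LYP-D3(BJ)/def2-SVP, in electronic energy: the two values count as about the same.

The step ends in the closed ring. The calculation finds a -68.1 kcal/mol reaction energy in electronic energy between the separate, relaxed molecules of the two sides at ωB97M-V/def2-TZVP//B3LYP-D3(BJ)/def2-SVP in the gas phase. The blind forecast of -55.0 kcal/mol for the reaction energy in electronic energy between the separate, relaxed molecules of the two sides at ωB97M-V/def2-TZVP//B3LYP-D3(BJ)/def2-SVP in the gas phase was 13.1 kcal/mol too high. The path ends with a -62.6 kcal/mol reaction energy in electronic energy between the minima at the two ends of the path at ωB97M-V/def2-TZVP//B3LYP-D3(BJ)/def2-SVP in the gas phase. The geometry level has a -54.5 kcal/mol reaction energy in electronic energy between the minima at the two ends of the path at B3LYP-D3(BJ)/def2-SVP in the gas phase.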